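The ring in which the bonds change at the saddle point of `[H]/N=[CH:4]\[CH:7]=C.CC(N)[OH:3]>>[H]/N=[CH:4]\[O:3]C(C)N.C=[CH2:7]` has four atoms: H3, O3, C4 and C7.

A class here gathers steps in which the same bonds change; in this step a carbon-hydrogen bond forms, a carbon-oxygen bond forms, a carbon-carbon bond breaks and a hydrogen-oxygen bond breaks; its fellow members are steps that start from two molecules, from a public data set, recomputed here. The class takes in which changing bonds share an atom and leaves out all else in a structure; in size the members go up to 10 non-hydrogen atoms.

What are the two molecules? The first, `[H]/N=[CH:4]\[CH:7]=C`, is an imine of propenal: a chain of nitrogen, C4, C7 and a terminal methylene carbon, with a double bond from nitrogen to C4 and another from C7 to the methylene carbon. C4 and C7 each bear one hydrogen, and a single bond joins them. The second, `CC(N)[OH:3]`, is an amino alcohol: one carbon bears a methyl group, an amino group, a hydrogen and the hydroxyl group, whose oxygen is O3 and whose hydrogen is H3.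

Which bonds change? Hydrogen H3 changes partner: O3-H3 breaks and H3-C7 forms. Carbon C4 changes partner as well: C4-C7 breaks and O3-C4 forms.

What do the new bonds leave? Two molecules: ethene, `C=[CH2:7]`, whose carbon C7 now bears the former H3, and `[H]/N=[CH:4]\[O:3]C(C)N`, whose carbon C4 now bears O3, an oxygen that links it to the carbon with the methyl and amino groups.

In this class two molecules meet at the saddle point; its barriers here are measured from the separated molecules, at B3LYP-D3(BJ)/def2-SVP, gas phase, on that level's own geometries and harmonic frequencies. At absolute zero the vibrations still hold energy, the zero-point energy; its change up to the saddle point corrects the electronic barrier. -3.8 kcal/mol: that is the correction of this step, whose barrier is 72.7 kcal/mol in electronic energy and 68.9 kcal/mol with zero-point energy. Over 66 counted steps of the class: a median correction of -3.2 kcal/mol, -4.1 kcal/mol to -1.3 kcal/mol for four in five; this step's correction lies inside that range. A margin of 1.9 kcal/mol around the electronic barrier less 3.2 kcal/mol took in at least four in five of these steps: keep it for a further step. Here: 69.5 kcal/mol with the median correction, 68.9 kcal/mol by the calculation: 0.6 kcal/mol apart, inside the margin. This step's electronic barrier is better taken from ωB97M-V/def2-TZVP, which on the same geometries gives 81.2 kcal/mol.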